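`CO[c:3]1[cH:1][cH:8]oc(=O)[cH:4]1.C[C:7]#[C:2]C(F)(F)F>>CO[C:3]1=[CH:1][C@H:8]2OC(=O)[C@@H:4]1[C:7](C)=[C:2]2C(F)(F)F`

`CO[c:3]1[cH:1][cH:8]oc(=O)[cH:4]1.C[C:7]#[C:2]Br>>CO[C:3]1=[CH:1][C@H:8]2OC(=O)[C@@H:4]1[C:7](C)=[C:2]2Br`

Each of the two reactions drawn here, read from left to right, is a Diels-Alder reaction of a 2-pyrone with an alkyne.

The single change between the two structures lies on the alkyne: the trifluoromethyl member has a trifluoromethyl group on C2, and the bromo member has a bromine atom on C2. The other alkyne carbon, C7, bears a methyl group in each member, and C7-C2 is the triple bond. The partner is the same molecule in both reactions, a pyrone carrying a methoxy group. Its six-membered ring holds one oxygen atom, which is bonded to the carbonyl carbon. Within that ring, C3 bears the methoxy group, C4 stands between C3 and the carbonyl carbon, C8 is bonded to the ring oxygen, and C1 stands between C3 and C8. In both members two bonds form, C4-C7 and C8-C2, and no bond breaks. C3-C1 rises to a double bond, C4-C3 and C1-C8 each drop to a single bond, and C7-C2 is a double bond in the product. The changed group therefore sits directly on C2, an atom that receives a new bond, and it stays attached there. Each product is a bicyclic lactone with C4 and C8 as bridgeheads, linked by the C3-C1 double bond, by the C7-C2 double bond and by the lactone unit.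

The energies in both media rest on the geometries optimised in the gas phase; which barrier is the lower is said only for gaps over 1.0 kcal/mol; the kind of energy and the level stay the same throughout: electronic energy, at B3LYP-D3(BJ)/def2-SVP; the zero of both barriers is the separated molecules.

In the gas phase, the trifluoromethyl member has a barrier of 18.8 kcal/mol and the bromo member one of 22.1 kcal/mol; between the two lies a gap of 3.3 kcal/mol, the trifluoromethyl member being the lower.

For the trifluoromethyl member the barrier in a conductor-like polarizable continuum model of acetonitrile is 20.2 kcal/mol, for the bromo member it is 23.1 kcal/mol: the two lie 2.9 kcal/mol apart, and the trifluoromethyl member has the lower barrier.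

The barriers move by +1.4 kcal/mol for the trifluoromethyl member and by +1.0 kcal/mol for the bromo member between the gas phase and the conductor-like model of acetonitrile; the gap between the two, counted as the bromo member's barrier less the trifluoromethyl member's, changes from +3.3 kcal/mol to +2.9 kcal/mol, by 0.4 kcal/mol.

Over 533 counted pairs, made of 315 reactions of this class, by size, the median move is 1.2 kcal/mol for a barrier and 0.5 kcal/mol for a gap, and eight gaps of ten move by 0.9 kcal/mol or less; the order that is called in the gas phase, in 344 pairs, stands in the conductor-like model of acetonitrile in 308, is turned round in none and is too close to call in 36; the count holds this pair too.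

For a further pair of this class, what the gap is in the gas phase serves as the estimate in the conductor-like model of acetonitrile, and 0.9 kcal/mol is what eight of ten keep within; a barrier by itself moves by 1.2 kcal/mol in the median, at least twice as far as a gap (0.5 kcal/mol); what is counted is how the change of medium carries through a pair, not the error of the continuum model.

For this pair the gap's move is 0.4 kcal/mol: within the 0.9 kcal/mol of eight in ten; the order of the two holds, with the trifluoromethyl member the lower in the gas phase as in the conductor-like model of acetonitrile.

How often such an estimate holds was counted on some computed cases of the class; for further cases it may hold less often.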